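We have two molecules on the board, `C/[N+:4]([CH2-:8])=[CH:5]/C` and `COC[C:9]#[CH:2]`, and both paths start from this pair. In the molecule with nitrogen, N4 carries a methyl group and a formal positive charge, and it is joined to C5 by a double bond. C5 also carries a methyl group, while C8 is a methylene end with a formal negative charge. In the other molecule, C9 carries the methoxymethyl group and C2 carries only hydrogen. Both paths join C5 and C8 to the two carbons of the triple bond, and each product holds a ring of five atoms. C5-N4 drops to a single bond in both products, and C9 and C2 stay joined by a double bond in the ring.

The paths part in the pairing. One is drawn as `C/[N+:4]([CH2-:8])=[CH:5]/C.COC[C:9]#[CH:2]>>COC[C:9]1=[CH:2][CH2:8][N:4](C)[C@@H:5]1C`. This is substituted carbon at substituted carbon: C5-C9 forms and C8-C2 forms, giving `COCC1=CCN(C)[C@@H]1C`, where the carbon with the methyl group stands next to the carbon with the methoxymethyl group. The other is drawn as `C/[N+:4]([CH2-:8])=[CH:5]/C.COC[C:9]#[CH:2]>>COC[C:9]1=[CH:2][C@H:5](C)[N:4](C)[CH2:8]1`. This is substituted carbon at unsubstituted carbon: C5-C2 forms and C8-C9 forms, giving `COC[C:9]1=[CH:2][C@H:5](C)[N:4](C)[CH2:8]1`, where C2 stands between the two substituted carbons.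

So we have questions to put to each path. How far has each new bond come at the transition state? Does one of the pair run ahead of the other? And how high is each barrier? In either path the reacting atoms form a ring of five atoms at the transition state.

We follow each new bond through its change in bond order, and bond orders are Wiberg bond orders in the IAO basis, at B3LYP-D3(BJ)/def2-SVP. We take the substituted carbon at substituted carbon path now. C5-C9 stands at 17% of its change in bond order at the transition state of the substituted carbon at substituted carbon path, and C8-C2 stands at 20% of its change in bond order. Comparing the pair, at the transition state of the substituted carbon at substituted carbon path, C8-C2 and C5-C9 are about equally far along.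

Now we turn to the other pairing and ask the same thing. C5-C2 stands at 19% of its change in bond order at the transition state of the substituted carbon at unsubstituted carbon path, and C8-C9 stands at 18% of its change in bond order. For this pair, at the transition state of the substituted carbon at unsubstituted carbon path, C5-C2 and C8-C9 are about equally far along.

Now we come to the energies. What follows is electronic energy at ωB97M-V/def2-TZVP on geometries from B3LYP-D3(BJ)/def2-SVP in the gas phase, with each barrier counted from the separated molecules, wherever nothing else is named. Both paths start from the same two molecules, so we can write their barriers side by side. How high are they? The barrier in electronic energy above the separated molecules at ωB97M-V/def2-TZVP//B3LYP-D3(BJ)/def2-SVP in the gas phase on the substituted carbon at unsubstituted carbon path, -0.2 kcal/mol, and that on the substituted carbon at substituted carbon path, -0.5 kcal/mol, are about the same.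

What is the gap between them? The barrier in electronic energy above the separated molecules at ωB97M-V/def2-TZVP//B3LYP-D3(BJ)/def2-SVP in the gas phase of the substituted carbon at substituted carbon path and that of the substituted carbon at unsubstituted carbon path lie 0.3 kcal/mol apart, which counts as about the same. For the verdict, the substituted carbon at substituted carbon path and the substituted carbon at unsubstituted carbon path lie too close to name a winner.

What can we say of the two transition states as structures? The two paths are about the same in the mean share of their change in bond order that the two forming bonds have made and the synchronicity, all at the transition state. And where do they stand along the path? The transition state is early in both paths.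

What about the other end of each path, the two ring products? The reaction energy in electronic energy between the separate, relaxed molecules of the two sides at ωB97M-V/def2-TZVP//B3LYP-D3(BJ)/def2-SVP in the gas phase on the substituted carbon at unsubstituted carbon path, -86.3 kcal/mol, and that on the substituted carbon at substituted carbon path, -86.1 kcal/mol, are about the same.

Last, we look at the same two barriers at the level of the geometries themselves. The barrier in electronic energy above the separated molecules at B3LYP-D3(BJ)/def2-SVP in the gas phase on the substituted carbon at unsubstituted carbon path, -2.8 kcal/mol, and that on the substituted carbon at substituted carbon path, -3.1 kcal/mol, are about the same.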